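`[H]/N=[CH:3]\[C:7](=O)O.N[C:2](N)=[CH2:8]`

The ring comes first: at the saddle point the reacting atoms C2, C3, C7 and C8 form a ring of four atoms, and every bond that changes lies in it. On one side stands `[H]/N=[CH:3]\[C:7](=O)O`. Here C3 carries the doubly bonded nitrogen and is joined to C7, the carbon of the carboxyl group. On the other side stands `[CH2:8]=[C:2](N)N`, where C2 carries two amino groups and is doubly bonded to the methylene carbon C8.

Reading across to `[H]/N=[CH:3]\[C:2](N)(N)[CH2:8][C:7](=O)O`: C7-C3 breaks, C7-C8 forms, C3-C2 forms, and C2-C8 drops to a single bond. So two bonds form and one breaks, and the carboxyl group ends up on C8, while C3 ends up on C2. The amino groups stay on C2, and the nitrogen stays on C3.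

The saddle point and the minima on both sides were optimised at B3LYP-D3(BJ)/def2-SVP; every other level here is a single point on those geometries. The level is B3LYP-D3(BJ)/def2-SVP in the gas phase and the energies are given in electronic energy, unless something else is named; a barrier is counted from the separated molecules.

Open for me: how high is this barrier, and how far does the number differ at B3LYP/def2-SVP and at M06-2X/def2-TZVP? Which way does each shift go?

Start with the level that shares its basis set with the geometry's own level. Set against B3LYP-D3(BJ)/def2-SVP, B3LYP/def2-SVP//B3LYP-D3(BJ)/def2-SVP raises the barrier, counted from the separated molecules, by 7.6 kcal/mol, both in electronic energy in the gas phase.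

Next comes the level with another name for both functional and basis set. Set against B3LYP-D3(BJ)/def2-SVP, M06-2X/def2-TZVP//B3LYP-D3(BJ)/def2-SVP raises the barrier, counted from the separated molecules, by 5.7 kcal/mol, both in electronic energy in the gas phase.

Now the barriers themselves, in the same order, with the geometry's own level in front. On the geometries optimised at B3LYP-D3(BJ)/def2-SVP, the saddle point's and those of the minima on both sides, the barrier in electronic energy above the separated molecules in the gas phase comes to 36.4 kcal/mol at B3LYP-D3(BJ)/def2-SVP, 44.0 kcal/mol at B3LYP/def2-SVP and 42.1 kcal/mol at M06-2X/def2-TZVP.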